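On the reactant side stand two small molecules, an enal whose carbon-carbon double bond is joined directly to an aldehyde group, and a four-membered carbocycle with one ring double bond: `[CH2:5]=[CH:3][CH:9]=[O:4].C1C[CH:1]=[CH:8]1>>C1C[C@@H:1]2[O:4][CH:9]=[CH:3][CH2:5][C@H:8]12`. Partner A is `[CH2:5]=[CH:3][CH:9]=[O:4]`, which bears C3, O4, C5 and C9, and partner B is `[CH:1]1=[CH:8]CC1`, which bears C1 and C8. Two bonds form, C5-C8 and O4-C1, and the product is a six-membered oxygen ring fused to the four-membered ring. In the calculation the reactant end of the path is one complex in which the two partners lie side by side.

In e, and in the order reactant end of the path, transition state, product end, the labelled atoms bear these IAO charges, at B3LYP-D3(BJ)/def2-SVP: C5 -0.20, -0.19, -0.24; C3 -0.19, -0.23, -0.24; C9 0.25, 0.17, 0.05; O4 -0.39, -0.43, -0.33; C8 -0.15, -0.15, -0.12; C1 -0.13, -0.02, 0.09.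

C1 is one of the two alkene carbons of the four-membered ring, the one that ends up bonded to the oxygen O4, and the largest shift toward positive charge among the labelled atoms on the way to the transition state is C1's: 0.11 e. C1 and its alkene neighbour C8 both belong to the cyclobutene, and partner B as a whole bears a net charge of +0.18 e at the transition state: it has given up that much negative charge to the other partner.

Once more in the order reactant end of the path, transition state, product end, the bonds that change have these Wiberg orders (IAO basis, at B3LYP-D3(BJ)/def2-SVP): C5-C8 0.00, 0.44, 0.99; O4-C1 0.00, 0.26, 0.95; C3-C9 1.05, 1.33, 1.82; C5-C3 1.89, 1.44, 1.03; C9-O4 1.87, 1.56, 1.07; C8-C1 1.90, 1.45, 0.97.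

C5 is the terminal methylene carbon of the enal and C8 the ring alkene carbon it bonds to, while O4 is the aldehyde oxygen; among the bonds that form or break the one furthest along at the transition state is C5-C8, which forms, at 44% of its change in bond order; the one least far along is O4-C1, which forms, at 27%. C5-C8 makes up 75% of the stretching of the two forming bonds in the transition state's imaginary mode (490i cm-1): the largest share. Reactant end of the path, transition state, product end: in that order, the sum of the Wiberg orders of the changing bonds that end at one atom: C1 (O4-C1 and C8-C1): 1.90, 1.71, 1.92, the transition state's the lowest of the three.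

The transition state is exo, with the reacting atoms C5, C3, C9, O4, C1 and C8 in a ring of six, and the calculation places it at a 21.4 kcal/mol barrier in electronic energy above the separated molecules at ωB97M-V/def2-TZVP//B3LYP-D3(BJ)/def2-SVP in the gas phase.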